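We stand at the reactant end of the path, with every bond still as drawn, and we put the whole step on the board: `C[SiH2:5][CH2:9]/[CH:1]=[CH:6]/C(F)F>>C[SiH2:5][C@@H:6](C(F)F)[CH:1]=[CH2:9]`. On the left, Si5 carries a methyl group and two hydrogens, and its fourth bond goes to the methylene carbon C9. C9 is joined to C1, C1 is double-bonded to C6, and C6 carries a hydrogen and the difluoromethyl group. On the right, Si5 has the same methyl group and the same two hydrogens, and its fourth bond goes to C6. C6 has become a carbon with four different substituents: a hydrogen, the difluoromethyl group, the silyl group and the vinyl unit made of C1 and C9. As drawn, from left to right, this step is a 1,3-silyl shift of an allylsilane.

Let us read the changes off the drawing. Si5-C6 forms and Si5-C9 breaks. C1-C6 drops to a single bond and C9-C1 rises to a double bond. The three carbons C9, C1 and C6 stay linked in one chain from left to right, and Si5 is the atom that changes its partner. No other atom on the board changes what it is bonded to.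

Now we need terms for the numbers. What follows is electronic energy at B3LYP-D3(BJ)/def2-SVP in the gas phase wherever nothing else is named, with each barrier counted from the minimum at the reactant end of the path. Bond orders are Wiberg bond orders in the IAO basis.

We keep our eyes on Si5 and on its bonds to C6 and C9 as we walk the path, and we stop at the crest of the energy profile. 51% into the stretch of the path in which the bonds change, the electronic energy at B3LYP-D3(BJ)/def2-SVP in the gas phase stands at 50.4 kcal/mol above the minimum at the reactant end of the path; Si5-C6 is 2.35 Å long (bond order 0.22), Si5-C9 is 2.37 Å long (0.26).

How high is the climb from the reactant end? The calculation finds a barrier above the minimum at the reactant end of the path, in electronic energy at B3LYP-D3(BJ)/def2-SVP in the gas phase that comes to 50.4 kcal/mol. Beside that stands a barrier above the minimum at the reactant end of the path, in electronic energy at ωB97M-V/def2-TZVP//B3LYP-D3(BJ)/def2-SVP in the gas phase that comes to 48.6 kcal/mol.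

Where on the way does the transition state lie? The transition state lies at 52% of the stretch of the path in which the bonds change. How far have the two bonds at Si5 changed at the transition state? At the transition state the two forming and breaking bonds stand, on average, at 50% of their change in bond order; under 40% counts as early and over 60% as late, so it is central; the per cent of the stretch measures something else, the place on the way. The path runs in one stage.

We walk on and look once more at Si5, at C6 and at C9. 97% into the stretch of the path in which the bonds change, the electronic energy at B3LYP-D3(BJ)/def2-SVP in the gas phase stands at 24.7 kcal/mol above the minimum at the reactant end of the path; Si5-C6 is 2.00 Å long (bond order 0.75), Si5-C9 is 2.82 Å long (0.04). The point at 97% of that stretch is not the path's end: its energy stands 23.9 kcal/mol above the minimum at the product end of the path. The calculation gives a reaction energy between the minima at the two ends of the path, in electronic energy at B3LYP-D3(BJ)/def2-SVP in the gas phase that comes to 0.8 kcal/mol.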